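At the reactant end of the path no bond has started to change, and two separate molecules stand side by side: the azimine `C/N=[N+](\C)[N-]C(=O)C(F)(F)F` and the alkene `C/C=C/C`. The step as drawn, with its reacting atoms labelled, runs `C/[N:4]=[N+:9](\C)[N-:7]C(=O)C(F)(F)F.C/[CH:5]=[CH:8]/C>>C[N:4]1[N:9](C)[N:7](C(=O)C(F)(F)F)[C@H:8](C)[C@H:5]1C`. The step drawn here, read from left to right, is a 1,3-dipolar cycloaddition of an azimine to an alkene.

What does the azimine bring to the step? Its chain of three nitrogens runs N4, N9, N7. N4 carries a methyl group and is drawn with a double bond to N9. N9, the central atom of the chain, carries a methyl group of its own and the formal positive charge. N7, at the other end of the chain, carries the formal negative charge and is joined to a carbonyl carbon, and that carbon bears a trifluoromethyl group. So the two ends of the chain differ as drawn: a methyl group on N4, a trifluoroacetyl group on N7.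

What does the alkene bring? C5 and C8 are joined by the double bond, and each of them carries one methyl group and one hydrogen. The two carbons bear the same groups.

Which bonds must change? Two new bonds form: N4-C5 closes at one end of the chain, and N7-C8 closes at the other. N4-N9 drops to a single bond, and C5-C8 drops to a single bond.

What stands at the product end? The product is a saturated five-membered ring, running N4, N9, N7, C8, C5 and back to N4, and it has no formal charges. N4 and N9 each keep their methyl group, N7 keeps its trifluoroacetyl group, and C5 and C8 each keep a methyl group and a hydrogen.

What sits on or next to the reacting atoms, then? Every one of them carries a substituent: a methyl group on each of N4, N9, C5 and C8, and the carbonyl carbon on N7, with the trifluoromethyl group one bond beyond that carbon. The bonds to these groups are untouched in the step.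

What do the reacting atoms make between the two ends of the path? At the saddle point they form a ring of five atoms: N4, C5, C8, N7 and N9.

Counted from the complex of the two partners, the energies are electronic, at B3LYP-D3(BJ)/def2-SVP in the gas phase; how far a bond has come is measured by the share made of its change in Wiberg bond order from end to end of the path. The step has a barrier of 12.1 kcal/mol and a reaction energy of -36.0 kcal/mol. The saddle point in numbers: N4-C5 2.09 Å (bond order 0.41) and N7-C8 2.16 Å (bond order 0.33). At the saddle point the two forming bonds have come 38% of their way on the mean; its class, 45 steps computed alike, has a median of 39%, with eight of ten from 35% to 41%: this step lies inside that span. These steps split at their median reaction energy, -26.9 kcal/mol: the more downhill half has its saddle points at a median of 38%, the other half at 40%: in this class the bonds have come less far at the saddle points of the more downhill steps; this step is of the more downhill half. Its class beside two others computed alike, in the order of their median reaction energies; each gives that median and the median of how far the bonds have come at the saddle points: an allylboration of an aldehyde, 67 steps: -36.4 kcal/mol, 38%; this step's class, 45 steps: -26.9 kcal/mol, 39%; a loss of dihydrogen from a five-membered ring (a 1,4-elimination across the ring), 128 steps: +10.1 kcal/mol, 47%. On a next step of this step's class allow for 4 points to either side of the class's median: eight of ten or more of its steps lie within that; less far the more downhill that next step is.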